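`C[S:8][O:3][C@H:9](c1c(F)c(F)c(F)c(F)c1F)[C:6]#[CH:1]`

A: How high is the barrier for this step, and how much does the number depend on the level of theory?

B: Let us begin with the ring of atoms in which the bonds change. At the saddle point the reacting atoms form a ring of five atoms: S8, O3, C9, C6 and C1. To see where those atoms come from, read the reactant, `[CH:1]#[C:6][C@H:9]([O:3][S:8]C)c1c(F)c(F)c(F)c(F)c1F`. There O3 bridges S8 and C9, S8 carries a methyl group, and C9 carries the pentafluorophenyl group and the triple bond C1-C6. In the product, `C[S@:8](=[O:3])[CH:1]=[C:6]=[CH:9]c1c(F)c(F)c(F)c(F)c1F`, S8 is bound to C1 and to O3, and C1, C6 and C9 make up a chain joined by two double bonds. Reading the two structures against each other, C1-S8 forms and C9-O3 breaks. C6-C9 rises to a double bond, O3-S8 rises to a double bond, and the triple bond C1-C6 becomes a double bond. All five changes belong to one step.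

As drawn, from left to right, this step is a [2,3]-sigmatropic rearrangement of a propargylic sulfenate to an allenyl sulfoxide.

The saddle point and the minima on both sides were optimised at B3LYP-D3(BJ)/def2-SVP, and every other level here is a single point on those geometries. That leaves three open questions. What does going from that level to another do to the barrier? How high is the barrier at each level? And what energy lies between the two sides?

Unless something else is named, an energy here is an electronic energy at B3LYP-D3(BJ)/def2-SVP in the gas phase, and a barrier is counted from the reactant at its lowest located minimum.

Take the shifts first, one level at a time. Going from B3LYP-D3(BJ)/def2-SVP to B3LYP-D3(BJ)/def2-TZVP//B3LYP-D3(BJ)/def2-SVP, in electronic energy in the gas phase, lowers the barrier, counted from the reactant at its lowest located minimum, by 3.9 kcal/mol. For the next level, going from B3LYP-D3(BJ)/def2-SVP to M06-2X/6-31G(d)//B3LYP-D3(BJ)/def2-SVP, in electronic energy in the gas phase, raises the barrier, counted from the reactant at its lowest located minimum, by 9.3 kcal/mol. And for the last, going from B3LYP-D3(BJ)/def2-SVP to ωB97X-D/def2-TZVP//B3LYP-D3(BJ)/def2-SVP, in electronic energy in the gas phase, raises the barrier, counted from the reactant at its lowest located minimum, by 4.5 kcal/mol.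

Now the height at each level, with the geometry's own level at the head of the list. On the geometries optimised at B3LYP-D3(BJ)/def2-SVP, the saddle point's and those of the minima on both sides, the barrier in electronic energy above the reactant at its lowest located minimum in the gas phase comes to 15.7 kcal/mol at B3LYP-D3(BJ)/def2-SVP, 11.8 kcal/mol at B3LYP-D3(BJ)/def2-TZVP, 24.9 kcal/mol at M06-2X/6-31G(d) and 20.2 kcal/mol at ωB97X-D/def2-TZVP.

There remains the energy between the two sides, taken level by level in the same order. The step from the reactant to the product carries a reaction energy in electronic energy between the separate, relaxed molecules of the two sides at B3LYP-D3(BJ)/def2-SVP in the gas phase that comes to -0.8 kcal/mol. Beside it stands a reaction energy in electronic energy between the separate, relaxed molecules of the two sides at B3LYP-D3(BJ)/def2-TZVP//B3LYP-D3(BJ)/def2-SVP in the gas phase that comes to -13.6 kcal/mol. Then comes a reaction energy in electronic energy between the separate, relaxed molecules of the two sides at M06-2X/6-31G(d)//B3LYP-D3(BJ)/def2-SVP in the gas phase that comes to 3.2 kcal/mol. The last of the four is a reaction energy in electronic energy between the separate, relaxed molecules of the two sides at ωB97X-D/def2-TZVP//B3LYP-D3(BJ)/def2-SVP in the gas phase that comes to -10.8 kcal/mol.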